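How high is the barrier to turning this amide? Turn to the drawing.

`c1ccc(cc1)[S:2][CH2:3][C:6]([N:1]([CH3:5])[CH2:4]c1ccccc1-c1ccc(cc1)CN1C[C@H](C)N[C@@H](C1)C)=[O:7]`

Start at the carbonyl carbon C6, which carries O7 and C3. From C3 the chain runs through S2 to a phenyl ring. On the other side of C6 sits N1, which carries the methyl carbon C5 and the methylene carbon C4, and C4 leads into a biaryl that ends in a dimethylpiperazine ring. The moving part is C6-N1. The motion is a turn around the bond from carbon to nitrogen of a tertiary amide. You need only follow which group on N1 faces O7 and which faces C3. OrbMol v2 (a neural network potential) yielded the geometries and energies.

The forecaster saw the kind of step, the drawing and a short note on the start, and no number. It reasoned that the lone pair on N1 flowed into the carbonyl, which gave C6-N1 partial double-bond character, and that the barrier was essentially the cost of losing that overlap. At the top it pictured the plane of N1 standing roughly perpendicular to the carbonyl plane, with N1 turning pyramidal as its lone pair left and the axis stretching toward a single bond. It judged that the mildly electron-withdrawing sulfur on C3 pushed the barrier up a little, while the crowded groups strained the planar form and were relieved by twisting, and that the gas phase pulled the barrier down, since it offered the polar planar amide no stabilisation. It then reasoned that the outset kept the larger C4 group beside the small oxygen and the small C5 methyl facing C3, and that the finish put the bulky group against C3 at a cost, part of which contact between the aromatic rings and sulfur recovered. It therefore placed the finish a little above the outset.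

Now the calculation. Which group stands beside O7? The side of O7 is held by C4 at the outset and by C5 at the finish. The dihedral angle O7-C6-N1-C4 reads 57° at the top, against about -5° at the outset and about 165° at the finish. The dihedral angle O7-C6-N1-C5 is about 165° at the outset, -74° at the top and about 0° at the finish. At the top both groups on N1 lean toward O7, one on each face of the carbonyl plane. And the axis itself? C6-N1 moves from 1.36 Å at the outset to 1.44 Å at the top and to 1.37 Å at the finish. At the outset the sum of the three bond angles at N1 is 359°, at the top about 340°, at the finish 358°. C6-O7 reads 1.20 Å at the top, against 1.22 Å at the outset and 1.22 Å at the finish. At the outset C6-C3 is 1.52 Å, at the top 1.51 Å, at the finish 1.53 Å. The group joined through C6-C3 turns as well, and the torsion N1-C6-C3-S2 is about -90° at the outset, -168° at the top and about 180° at the finish. Just one of the two ways over the top was calculated.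

Now for the energies. Counting starts at the first minimum, with gas-phase electronic energy. The step faces a 19.8 kcal/mol barrier. The path was followed from a single initial conformer. The step ends 5.2 kcal/mol above its start, which leaves a return barrier of 14.6 kcal/mol. OrbMol v2 was built to copy ωB97M-V/def2-TZVPD.

How did the forecast fare? The guess of 16.5 kcal/mol for the barrier proved 3.3 kcal/mol too low. The forecast of 0.7 kcal/mol for end minus start came out 4.5 kcal/mol too low. The guess of 1.45 Å for the axis at the transition state proved 0.01 Å too long.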